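`CN(C)C(=O)c1c[cH:8][cH:9][cH:7][c:10]1[O:3][CH2:4][CH:1]=[CH2:11]`

Let us begin at the oxygen. O3 sits on the ring carbon C10 and carries the allyl chain: C4 is the methylene end attached to oxygen, then comes C1, then the terminal methylene C11. C10 has two ring neighbours. One bears the dimethylamide group, and the other, C7, bears only a hydrogen.

We write the step as `CN(C)C(=O)c1c[cH:8][cH:9][cH:7][c:10]1[O:3][CH2:4][CH:1]=[CH2:11]>>CN(C)C(=O)C1=C[CH:8]=[CH:9][C@@H:7]([CH2:11][CH:1]=[CH2:4])[C:10]1=[O:3]`. The step drawn here, read from left to right, is a Claisen-type [3,3]-sigmatropic rearrangement of an allyl vinyl or allyl aryl ether, sulfide or amine.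

Reading across the arrow, C7-C11 forms and O3-C4 breaks. C10-O3 rises to a double bond, C4-C1 rises to a double bond, and C1-C11 drops to a single bond. In the ring, C7-C9 drops to a single bond and C9-C8 rises to a double bond. The saddle point between the two ends has six atoms in a ring, laid out as a boat.

How high is that saddle point? And what do we mean by the barrier: which kind of energy, counted from where? We fix the convention: what follows is electronic energy at ωB97M-V/def2-TZVP on geometries from B3LYP-D3(BJ)/def2-SVP in the gas phase, with each barrier counted from the reactant at its lowest located minimum, wherever nothing else is named. The climb comes to a 42.4 kcal/mol barrier above the reactant at its lowest located minimum, in electronic energy at ωB97M-V/def2-TZVP//B3LYP-D3(BJ)/def2-SVP in the gas phase.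

Now we go through the kinds of energy, one at a time. What does the zero-point term do? We arrive at a 40.5 kcal/mol barrier above the reactant at its lowest located minimum, in electronic energy with zero-point energy at ωB97M-V/def2-TZVP//B3LYP-D3(BJ)/def2-SVP in the gas phase. And the thermal terms? The next entry is a 40.3 kcal/mol barrier above the reactant at its lowest located minimum, in enthalpy at ωB97M-V/def2-TZVP//B3LYP-D3(BJ)/def2-SVP in the gas phase.

Free energy brings a choice of standard state. We take the harmonic vibrations, with a 41.3 kcal/mol barrier above the reactant at its lowest located minimum, in free energy (harmonic, 1 atm) at ωB97M-V/def2-TZVP//B3LYP-D3(BJ)/def2-SVP in the gas phase. Changing the standard state brings us to a 41.3 kcal/mol barrier above the reactant at its lowest located minimum, in free energy (harmonic, 1 M) at ωB97M-V/def2-TZVP//B3LYP-D3(BJ)/def2-SVP in the gas phase.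

Then come the soft vibrations. The treatment of low modes after Grimme places each vibration's entropy between that of a harmonic oscillator and that of a free rotor, the softer the vibration the closer to the rotor, and it leaves zero-point energy and enthalpy harmonic. That treatment brings a 40.9 kcal/mol barrier above the reactant at its lowest located minimum, in free energy (low modes after Grimme, 1 atm) at ωB97M-V/def2-TZVP//B3LYP-D3(BJ)/def2-SVP in the gas phase. With the other standard state we have a 40.9 kcal/mol barrier above the reactant at its lowest located minimum, in free energy (low modes after Grimme, 1 M) at ωB97M-V/def2-TZVP//B3LYP-D3(BJ)/def2-SVP in the gas phase.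

From where do we count? So far every climb has started at the reactant's lowest minimum. The path has a minimum of its own at its reactant end, and from there the calculation finds a 41.6 kcal/mol barrier above the minimum at the reactant end of the path, in electronic energy at ωB97M-V/def2-TZVP//B3LYP-D3(BJ)/def2-SVP in the gas phase.

Where does the step lead? We find an 11.1 kcal/mol reaction energy between the minima at the two ends of the path, in electronic energy at B3LYP-D3(BJ)/def2-SVP in the gas phase. We also find a 10.0 kcal/mol reaction energy between the minima at the two ends of the path, in electronic energy at ωB97M-V/def2-TZVP//B3LYP-D3(BJ)/def2-SVP in the gas phase.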